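`C[C:3]12CC3O[C:6](=O)[O:2][C:5]31O2`

The forecaster reasoned that the reactant is a compact cage in which C3 and C5 are joined both directly and through a shared oxygen. It reasoned that this three-membered ring is fused to a four-membered carbocycle, and that C5 also carries O2 of a five-membered cyclic carbonate whose carbonyl carbon is C6. The reactant is `CC12CC3OC(=O)OC31O2` and the product is `CC12CC(OC1=O)C(=O)O2`; with labels the step reads `C[C:3]12CC3O[C:6](=O)[O:2][C:5]31O2>>C[C:3]12CC(O[C:6]1=O)[C:5](=[O:2])O2`. Between the two drawn structures C3-C5 breaks, C6-O2 breaks and C3-C6 forms, while C5 and O2, singly bonded in the reactant, make up a carbonyl group in the product. The four reacting atoms C3, C5, O2 and C6 form a ring of four at the transition state.

The forecaster expected the product to be much the more stable side, since both small rings would vanish and the carbonate would give way to two ester groups. The forecaster argued that a four-centre arrangement should nevertheless be costly. It reasoned that a bond between two fully substituted carbons would have to stretch while C6 swings over to C3, and that a carbonyl carbon would be pushed onto a carbon. The forecaster thought that the methyl group and the oxygen on C3 would support positive character there, and that O2 would take on carbonyl character, so that charge separation should stay limited. The forecaster concluded that the barrier should be considerable but not prohibitive. For the geometry it expected the new carbon-carbon bond to be partly made and C6-O2 to be lengthened but not broken, since bond breaking should run only slightly in front. The forecaster judged that the large driving force should keep the transition state from being late, and that the four-centre demands should keep it from being very early, so it guessed central.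

The calculated saddle point shows lengths of 1.70 Å for C3-C5 and 1.99 Å for C6-O2 and 2.42 Å for C3-C6 at the transition state. For what follows, the bond orders are of Wiberg's kind, in the IAO basis and the charges are IAO charges, at B3LYP-D3(BJ)/def2-SVP on the data set's geometries. The two breaking bonds have a C3-C5 bond order of 0.49 at the transition state and a C6-O2 bond order of 0.27. The forming bond has a C3-C6 bond order of 0.17, and the emerging carbonyl has a C5-O2 bond order of 1.32. As shares of the change between reactant and product, C3-C5 has made 46% of its change in bond order, and C6-O2 has made 73% of its change in bond order. For the new bond, C3-C6 has made 19% of its change in bond order. Set against the two breaking bonds, at the transition state, C3-C5 is further along than C3-C6, and C6-O2 is further along than C3-C6 at the transition state. Bond breaking thus runs further in front than the forecaster expected. For the whole set, on average the three forming and breaking bonds stand at 46% of their change in bond order at the transition state. The charges are 0.61 e on the migrating carbon C6 and -0.50 e on O2. The two carbons of the breaking bond carry 0.12 e on C3 and 0.45 e on C5.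

The question of height comes next, and for the energies barriers are counted from the reactant as the data set optimised it on its own; unless something else is named they are given in electronic energy, in the gas phase, at B3LYP-D3/TZVP. The energies are the RGD1 data set's own, at B3LYP-D3/TZVP; the set assigned the saddle point to this reaction with a trained classifier and reports no path followed from it at a DFT level; bond orders and charges are ours, at B3LYP-D3(BJ)/def2-SVP on the data set's geometries. The data set lists this step in the opposite direction: the side told here as the reactant is the one that it lists as the product, and the barrier told here is counted from the data set's own energies of the saddle point and of that side. The calculation gives a barrier in electronic energy at B3LYP-D3/TZVP in the gas phase (above the reactant as the data set optimised it on its own) that comes to 52.5 kcal/mol. Between the two sides it gives a -51.9 kcal/mol reaction energy in electronic energy at B3LYP-D3/TZVP in the gas phase (between the molecules of the two sides, each as the data set optimised it on its own). The way back faces a 104.4 kcal/mol reverse barrier in electronic energy at B3LYP-D3/TZVP in the gas phase (above the product as the data set optimised it on its own).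

The verdicts can now be taken item by item. On the barrier: the blind forecast of 36.0 kcal/mol for the barrier in electronic energy at B3LYP-D3/TZVP in the gas phase (above the reactant as the data set optimised it on its own) was 16.5 kcal/mol too low. On the breaking carbon-oxygen bond: the blind forecast of 1.88 Å for C6-O2 at the transition state was 0.11 Å too short, which counts as a hit. On the forming carbon-carbon bond: the forecast of 2.12 Å for C3-C6 was 0.30 Å too short. On the position of the saddle point: the blind forecast that the transition state would be central holds: the saddle point is central.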